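`CC(C)C[C:6](=O)[O:8]/[CH:1]=[CH:3]\[CH:4]=[N:2]\C>>CC(C)C[C:6](=O)[N:2](C)/[CH:4]=[CH:3]\[CH:1]=[O:8]`

`C[Si](C)(C)C[C:6](=O)[O:8]/[CH:1]=[CH:3]\[CH:4]=[N:2]\C>>C[Si](C)(C)C[C:6](=O)[N:2](C)/[CH:4]=[CH:3]\[CH:1]=[O:8]`

Read from left to right, both reactions drawn here are of one class: each is a 1,5-shift of an acyl group from oxygen to nitrogen.

The two structures differ at one position, the group on C6: the isobutyl member carries an isobutyl group there, and the (trimethylsilyl)methyl member carries a (trimethylsilyl)methyl group. Each group is joined to C6 through a methylene carbon. In the isobutyl member, that methylene carbon is bonded to a carbon bearing two methyl groups and one hydrogen; in the (trimethylsilyl)methyl member, it is bonded to a silicon atom bearing three methyl groups. Each reactant is an enol ester in which C6 is the carbonyl carbon and O8 links C6 to C1. C1 is doubly bonded to C3, C3 is singly bonded to C4, and C4 is doubly bonded to N2, an imine nitrogen bearing a methyl group. In both reactions, the N2-C6 bond forms and the O8-C6 bond breaks. Along the chain, C1-O8 rises to a double bond, C3-C1 drops to a single bond, C4-C3 rises to a double bond and N2-C4 drops to a single bond. The varied group thus stands directly on C6, the atom that gains one bond and loses another. Each product is an amide whose nitrogen, N2, bears the acyl group, the methyl group and an alkenyl chain ending in an aldehyde, with C1 as its carbonyl carbon.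

The energies in both media rest on the geometries optimised in the gas phase; no lower barrier is named where the two lie within 1.0 kcal/mol; either member's barrier starts from the reactant at its lowest located minimum; the numbers compared are electronic energies at B3LYP-D3(BJ)/def2-SVP.

In the gas phase one finds a barrier of 12.1 kcal/mol for the isobutyl member and of 13.7 kcal/mol for the (trimethylsilyl)methyl member: the isobutyl member has the lower barrier, by 1.6 kcal/mol.

The isobutyl member's barrier stands at 10.5 kcal/mol and the (trimethylsilyl)methyl member's at 12.6 kcal/mol in a conductor-like polarizable continuum model of acetonitrile; the isobutyl member's is the lower by 2.1 kcal/mol.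

Between the gas phase and the conductor-like model of acetonitrile the two barriers move by -1.6 kcal/mol (the isobutyl member) and -1.1 kcal/mol (the (trimethylsilyl)methyl member); the (trimethylsilyl)methyl member's barrier less the isobutyl member's makes a gap of +1.6 kcal/mol before the change and of +2.1 kcal/mol after, a move of 0.5 kcal/mol.

With 151 pairs of 137 reactions of this class counted, the sizes of the moves have these medians: 1.1 kcal/mol for a barrier, 0.7 kcal/mol for a gap; for eight of ten gaps the move is 1.5 kcal/mol or less; the order that is called in the gas phase, in 92 pairs, stands in the conductor-like model of acetonitrile in 83, is turned round in none and is too close to call in 9; this pair is among those counted.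

With a further pair of the class in view, the gap in the gas phase stands for the gap in the conductor-like model of acetonitrile, give or take 1.5 kcal/mol in eight cases of ten; against a gap's 0.7 kcal/mol, a barrier's own median move is 1.1 kcal/mol: more, but not twice as much; these numbers leave aside how near the continuum model comes to the truth.

The gap of this pair moves by 0.5 kcal/mol, which lies within the 1.5 kcal/mol that covers eight cases of ten; the order of the two holds, with the isobutyl member the lower in the gas phase as in the conductor-like model of acetonitrile.

How often such an estimate holds was counted on some computed cases of the class; for further cases it may hold less often.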